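On the left of `CC(C)[C@H:9]1[CH:8]=[CH:3][CH2:7][CH:4]=[CH:6]1>>CC(C)[c:9]1[cH:8][cH:3][cH:7][cH:4][cH:6]1.[H][H]`, C9 carries the isopropyl group and H9, and C7, the ring atom opposite C9, carries H7 and a second hydrogen. C8 and C6 flank C9, C3 and C4 flank C7, and all four of these neighbours are doubly bonded carbons: C8-C3 and C4-C6 are the two double bonds of the six-membered ring.

As drawn, from left to right, this step is a loss of dihydrogen from a cyclohexa-1,4-diene to an arene.

Which bonds must change? One bond forms, H9-H7, and two break, H9-C9 and C7-H7. The isopropyl group stays on C9, which ends up as a ring carbon of the arene. C9-C8, C9-C6, C3-C7 and C7-C4 are single bonds on the left, and in the ring on the right they gain double-bond character.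

Where do the structures come from? The saddle point and the minima on both sides were optimised at B3LYP-D3(BJ)/def2-SVP in gas phase, the geometry's own level. Two questions remain open: how high is the barrier, and how far does its number differ from level to level?

Start with the geometry's own level. Energies are given in electronic energy at B3LYP-D3(BJ)/def2-SVP in the gas phase, unless something else is named, and a barrier is counted from the reactant at its lowest located minimum. For this step the calculation finds a barrier of 45.3 kcal/mol in electronic energy above the reactant at its lowest located minimum at B3LYP-D3(BJ)/def2-SVP in the gas phase. What separates the two sides? The step comes with a reaction energy in electronic energy between the separate, relaxed molecules of the two sides at B3LYP-D3(BJ)/def2-SVP in the gas phase that comes to -3.1 kcal/mol.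

The remaining two levels are single points on these optimised structures, taken one basis set after the other. What does B3LYP-D3(BJ)/6-31G(d) give? The computed step shows a barrier of 47.8 kcal/mol in electronic energy above the reactant at its lowest located minimum at B3LYP-D3(BJ)/6-31G(d)//B3LYP-D3(BJ)/def2-SVP in the gas phase. Its two sides are separated by a reaction energy in electronic energy between the separate, relaxed molecules of the two sides at B3LYP-D3(BJ)/6-31G(d)//B3LYP-D3(BJ)/def2-SVP in the gas phase that comes to -3.8 kcal/mol. Set against B3LYP-D3(BJ)/def2-SVP, B3LYP-D3(BJ)/6-31G(d)//B3LYP-D3(BJ)/def2-SVP raises the barrier, counted from the reactant at its lowest located minimum, by 2.5 kcal/mol, both in electronic energy in the gas phase.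

And B3LYP-D3(BJ)/def2-TZVP? Here the saddle point presents a barrier of 45.4 kcal/mol in electronic energy above the reactant at its lowest located minimum at B3LYP-D3(BJ)/def2-TZVP//B3LYP-D3(BJ)/def2-SVP in the gas phase. The two sides are separated by a reaction energy in electronic energy between the separate, relaxed molecules of the two sides at B3LYP-D3(BJ)/def2-TZVP//B3LYP-D3(BJ)/def2-SVP in the gas phase that comes to -5.3 kcal/mol. Set against B3LYP-D3(BJ)/def2-SVP, B3LYP-D3(BJ)/def2-TZVP//B3LYP-D3(BJ)/def2-SVP moves the barrier, counted from the reactant at its lowest located minimum, by 0.1 kcal/mol, which counts as about the same, both in electronic energy in the gas phase.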